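Two molecules start both paths: `Fc1cc(F)cc([C:10]([CH:4]=[C:3]=[O:5])=[O:9])c1`, with its ketene carbon C3 and its acyl oxygen O9, and `C[C:1]#[CH:2]`, whose triple bond joins the methyl-bearing carbon C1 to the terminal carbon C2. C3 and O9 are the two ends of a four-atom chain, C3, C4, C10, O9, and the triple bond offers two carbons to close that chain into a ring. Two pairings are open, and they are what differs between the paths. On the substituted carbon at ketene carbon path, `Fc1cc(F)cc([C:10]([CH:4]=[C:3]=[O:5])=[O:9])c1.C[C:1]#[CH:2]>>C[c:1]1[c:3](=[O:5])[cH:4][c:10](-c2cc(F)cc(F)c2)[o:9][cH:2]1`, the new bonds are C3-C1 and O9-C2. C1, with its methyl group, ends up bonded to C3, and C2, with its hydrogen, to O9, as drawn in `Cc1coc(-c2cc(F)cc(F)c2)cc1=O`. On the substituted carbon at acyl oxygen path, `Fc1cc(F)cc([C:10]([CH:4]=[C:3]=[O:5])=[O:9])c1.C[C:1]#[CH:2]>>C[c:1]1[o:9][c:10](-c2cc(F)cc(F)c2)[cH:4][c:3](=[O:5])[cH:2]1`, the pairing is swapped: the new bonds are C3-C2 and O9-C1, and `C[c:1]1[cH:2][c:3](=[O:5])[cH:4][c:10](-c2cc(F)cc(F)c2)[o:9]1` carries the methyl-bearing carbon on O9. Each product holds a six-membered ring with one ring oxygen, a carbonyl group and a difluorophenyl group. The rest of the bond changes are shared by the two paths. C10-C4 gains double-bond character, O9-C10 drops to a single bond, C4-C3 drops to a single bond, and C1-C2 drops to a double bond.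

Three things stay open. How far has each new bond come at the transition state of each path? Which of the two new bonds has come further in each? How high does each barrier stand?

To follow the bonds, a measure of their progress is needed: bond orders are Wiberg bond orders in the IAO basis, at B3LYP-D3(BJ)/def2-SVP. Take the substituted carbon at ketene carbon path. Its saddle point has O9-C2 at 2.19 Å and C3-C1 at 2.09 Å at the transition state of the substituted carbon at ketene carbon path. O9-C2 stands at 17% of its change in bond order, and C3-C1 stands at 32% of its change in bond order. The rival saddle point has O9-C1 at 2.37 Å and C3-C2 at 1.96 Å at the transition state of the substituted carbon at acyl oxygen path. O9-C1 stands at 10% of its change in bond order, and C3-C2 stands at 38% of its change in bond order.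

With both geometries in hand, the height of each saddle point comes next. What follows is electronic energy at ωB97M-V/def2-TZVP on geometries from B3LYP-D3(BJ)/def2-SVP in the gas phase wherever nothing else is named, with each barrier counted from the separated molecules. For the two saddle points, from the substituted carbon at acyl oxygen path to the substituted carbon at ketene carbon path the barrier in electronic energy above the separated molecules at ωB97M-V/def2-TZVP//B3LYP-D3(BJ)/def2-SVP in the gas phase goes up by 4.9 kcal/mol, from 19.4 kcal/mol to 24.3 kcal/mol. On these barriers, the substituted carbon at acyl oxygen path is favoured over the substituted carbon at ketene carbon path, of the paths computed. The products can be set side by side as well. The reaction energy in electronic energy between the separate, relaxed molecules of the two sides at ωB97M-V/def2-TZVP//B3LYP-D3(BJ)/def2-SVP in the gas phase on the substituted carbon at ketene carbon path, -55.6 kcal/mol, is higher than that on the substituted carbon at acyl oxygen path, -57.6 kcal/mol.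

Where do the two transition states stand along their paths? The transition state is early in both paths. Which new bond has come further on each path? At the transition state of the substituted carbon at ketene carbon path, O9-C2 is less advanced than C3-C1, and C3-C2 is further along than O9-C1 at the transition state of the substituted carbon at acyl oxygen path. One more pair of barriers comes from the optimisation itself. The barrier in electronic energy above the separated molecules at B3LYP-D3(BJ)/def2-SVP in the gas phase on the substituted carbon at ketene carbon path, 16.1 kcal/mol, is higher than that on the substituted carbon at acyl oxygen path, 11.7 kcal/mol.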